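The bonds to be made and broken can be read off `C[CH2:8][OH:9].COc1ccccc1[C:7](C)=[O:4]>>C[CH:8]=[O:9].COc1ccccc1[C@@H:7](C)[OH:4]`: H8-C8 and O9-H9 break, H8-C7 and H9-O4 form.

Which hydrogen goes where? H8 leaves C8 and ends on C7, and H9 leaves O9 and ends on O4. The two atoms that lose their hydrogens stay bonded to each other, and C8-O9 rises to a double bond. The two atoms that receive them also stay bonded, and C7-O4 drops to a single bond. In this way `CCO` becomes `CC=O`, and `COc1ccccc1C(C)=O` becomes `COc1ccccc1[C@@H](C)O`.

What happens at C7? It carries a methyl group and a benzene ring, and the ring atom next to the one bearing C7 carries a methoxy group. C7 ends with four different neighbours, the former H8, O4, a methyl carbon and a ring carbon, and the product is drawn with one configuration there.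

What sort of step is this?

As drawn, from left to right, this step is an uncatalysed transfer of two hydrogens from an alcohol to a carbonyl group.

How high is the saddle point between these two sides, and what does "the barrier" mean when one saddle point can be quoted as several numbers? Here the level is ωB97M-V/def2-TZVP//B3LYP-D3(BJ)/def2-SVP in the gas phase, energies are told in electronic energy and a barrier is measured from the separated molecules, save where something else is named. For this saddle point the calculation finds a barrier of 28.2 kcal/mol above the separated molecules, in electronic energy at ωB97M-V/def2-TZVP//B3LYP-D3(BJ)/def2-SVP in the gas phase.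

Does that number stay put when the energy of the very same structures is taken at other levels? The barrier in electronic energy above the separated molecules in the gas phase, always with the saddle point and the minima on both sides as optimised at B3LYP-D3(BJ)/def2-SVP, comes to 20.7 kcal/mol at B3LYP-D3(BJ)/def2-SVP, 24.1 kcal/mol at B3LYP-D3(BJ)/6-31G(d), 27.3 kcal/mol at M06-2X/6-311+G(d,p) and 28.2 kcal/mol at ωB97M-V/def2-TZVP.

How large is each shift against the level of the geometries? One comparison starts from there: from B3LYP-D3(BJ)/def2-SVP to B3LYP-D3(BJ)/6-31G(d)//B3LYP-D3(BJ)/def2-SVP the barrier, counted from the separated molecules, rises by 3.4 kcal/mol; both barriers are in electronic energy in the gas phase. A second comparison starts from the same place: from B3LYP-D3(BJ)/def2-SVP to M06-2X/6-311+G(d,p)//B3LYP-D3(BJ)/def2-SVP the barrier, counted from the separated molecules, rises by 6.6 kcal/mol; both barriers are in electronic energy in the gas phase.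

Where does the step lead once the saddle point is passed?

The step has a reaction energy of 2.0 kcal/mol between the minima at the two ends of the path, in electronic energy at ωB97M-V/def2-TZVP//B3LYP-D3(BJ)/def2-SVP in the gas phase.

The step also has a reaction energy of 5.3 kcal/mol between the minima at the two ends of the path, in electronic energy at B3LYP-D3(BJ)/def2-SVP in the gas phase.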